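`COC[C@@:4]1(C)[O:8][O:6][O:3][CH2:9]1`

Two groups sit on the reacting carbon C4, a methyl group and a methoxymethyl group, and its ring neighbour C9 carries two hydrogens, in the reaction `COC[C@@:4]1(C)[O:8][O:6][O:3][CH2:9]1>>[O+:3]([O-:6])=[CH2:9].COC[C:4](C)=[O:8]`. The step drawn here, read from left to right, is a cycloreversion of a primary ozonide to a carbonyl oxide and a carbonyl compound. The reactant is a five-membered ring in which a chain of three oxygens, O8, O6 and O3, links C4 to C9, and C4 is a stereocentre. The C9-C4 bond breaks, and the O6-O8 bond breaks in the same step. C9-O3 rises to a double bond in the carbonyl oxide, which holds C9, O3 and O6 and carries a formal positive charge on O3 and a formal negative charge on O6. O8-C4 rises to a double bond in the other product, a ketone. A barrier is counted from the reactant at its lowest located minimum; the level is B3LYP-D3(BJ)/def2-SVP throughout, and the kind of energy is electronic; the geometries are those optimised in the gas phase, and a solvent model enters by single-point energies on them. In the gas phase this step's barrier is 17.9 kcal/mol; in a conductor-like polarizable continuum model of toluene it is 16.4 kcal/mol: a change of -1.5 kcal/mol. With 32 steps of this class counted, the median shift of the barrier is -1.6 kcal/mol; eight of ten lie between -1.8 kcal/mol and -1.2 kcal/mol; this step is one of the counted; it lies within that span. For a further step that belongs to this class, the class's rule gives that step's barrier in the conductor-like model of toluene as the one in the gas phase less 1.6 kcal/mol; the margin on that is 0.4 kcal/mol, the span's greatest distance from the median; the margin tells how well the one medium's barrier can stand in for the other's, nothing on the continuum model's accuracy. Worked through for this step, 17.9 kcal/mol less 1.6 kcal/mol equals 16.3 kcal/mol, while the conductor-like model of toluene gives 16.4 kcal/mol, and that leaves 0.1 kcal/mol, inside the margin; without the 1.6 kcal/mol of the rule the gap is 1.5 kcal/mol.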